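`C=[CH:5][O:7]/[C:1](N)=[CH:4]/C`

Student: If I quote a barrier for this vinyl shift from oxygen to carbon, how far does the number depend on the level at which it was obtained?

Tutor: Begin with the ring in which the bonds change. At the saddle point the reacting atoms C5, O7, C1 and C4 form a ring of four atoms. Now read the starting structure, `C=[CH:5][O:7]/[C:1](N)=[CH:4]/C`. O7 sits between the vinyl carbon C5 and C1. C1 also bears the amino group and is double-bonded to C4, which carries a methyl group. Now the other end, `C=[CH:5][CH:4](C)[C:1](N)=[O:7]`. Here C5 is attached to C4, and O7 belongs to a carbonyl group on C1. So the changes can be written down from the drawings alone. C5-O7 breaks. C5-C4 forms. C1-O7 rises to a double bond. C1-C4 drops to a single bond. The vinyl group as a whole moves from O7 across to C4, and the skeleton it leaves becomes an amide.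

The saddle point and the minima on both sides of it were optimised at B3LYP-D3(BJ)/def2-SVP in the gas phase; each further level is a single point on those structures. That leaves open questions. How high is the barrier at the level that found the geometries? What does each of the two further levels give for the same path? Which way does each differ from the starting value, and by how much?

One convention comes ahead of any energy: what follows is electronic energy at B3LYP-D3(BJ)/def2-SVP in the gas phase wherever nothing else is named, with each barrier counted from the minimum at the reactant end of the path.

Now the barriers. For the climb to the four-membered saddle point, keeping the structures of the saddle point and of the minima on both sides as B3LYP-D3(BJ)/def2-SVP gave them, the barrier in electronic energy above the minimum at the reactant end of the path in the gas phase is 52.9 kcal/mol at B3LYP-D3(BJ)/def2-SVP, 56.6 kcal/mol at M06-2X/def2-TZVP and 53.3 kcal/mol at ωB97M-V/def2-TZVP.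

The energy of the step from end to end is a separate matter. Here the optimisation level yields a -31.7 kcal/mol reaction energy in electronic energy between the minima at the two ends of the path at B3LYP-D3(BJ)/def2-SVP in the gas phase. The second level in the series has a -30.1 kcal/mol reaction energy in electronic energy between the minima at the two ends of the path at M06-2X/def2-TZVP//B3LYP-D3(BJ)/def2-SVP in the gas phase. The third comes out with a -32.5 kcal/mol reaction energy in electronic energy between the minima at the two ends of the path at ωB97M-V/def2-TZVP//B3LYP-D3(BJ)/def2-SVP in the gas phase.

Last, the shifts of the barrier against the geometry's own level, in the same sequence. In electronic energy in the gas phase, the change from B3LYP-D3(BJ)/def2-SVP to M06-2X/def2-TZVP//B3LYP-D3(BJ)/def2-SVP raises the barrier, counted from the minimum at the reactant end of the path, by 3.7 kcal/mol. In electronic energy in the gas phase, the change from B3LYP-D3(BJ)/def2-SVP to ωB97M-V/def2-TZVP//B3LYP-D3(BJ)/def2-SVP moves the barrier, counted from the minimum at the reactant end of the path, by 0.5 kcal/mol, which counts as about the same.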